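In `C[C:2]1=[C:9](C)[CH2:7][N:8]=[N:4][CH2:6]1>>C[C:2]([C:9](C)=[CH2:7])=[CH2:6].[N:8]#[N:4]`, a methyl group sits on C2 and a second methyl group on C9, the two carbons of the ring's carbon-carbon double bond, and each of these carbons has a methylene group as its other ring neighbour: C6 on C2, C7 on C9. As drawn, from left to right, this step is a retro-Diels-Alder loss of dinitrogen from a 3,6-dihydropyridazine to a diene. The reactant `C[C:2]1=[C:9](C)[CH2:7][N:8]=[N:4][CH2:6]1` is a six-membered ring, and read around it the atoms run C2, C9, C7, N8, N4, C6 and back to C2. It holds two double bonds, C9-C2 between the carbons and N4-N8 between the nitrogens, separated on each side by one methylene carbon. C7 stands between C9 and N8, and C6 stands between C2 and N4. The nitrogens carry no hydrogen and no substituent: each is bonded to one methylene carbon and to the other nitrogen. Each methylene carbon carries two hydrogens, and no hydrogen changes its place in the step as drawn. Going round the ring from the nitrogens in either direction gives the same sequence of groups, so C6 and C7 are equivalent as drawn, as are N4 and N8, and C2 and C9. The two methyl groups take no part in any bond change. Two bonds break, C7-N8 and C6-N4, and these are the only bonds joining nitrogen to carbon, so the two nitrogens leave the ring as one unit, `[N:8]#[N:4]`. N4-N8 rises to a triple bond. C7-C9 rises to a double bond, C2-C6 rises to a double bond, and C9-C2 drops to a single bond. The carbon fragment `[CH2:6]=[C:2](C)[C:9](=[CH2:7])C` is an open chain with C6 and C7 as new methylene ends, and C2 and C9 each bear their methyl group. Counted from the reactant at its lowest located minimum: electronic energies, gas phase, geometries from B3LYP-D3(BJ)/def2-SVP throughout. Between B3LYP-D3(BJ)/def2-SVP and B3LYP-D3(BJ)/def2-TZVP this step's barrier moves by -1.6 kcal/mol: from 12.0 kcal/mol to 10.4 kcal/mol. The 326 steps of its class computed alike show -1.7 kcal/mol in the median for that change, eight of ten between -2.0 kcal/mol and -1.2 kcal/mol: this step lies inside that span. A next step of this class computed alike: its barrier at B3LYP-D3(BJ)/def2-SVP plus the class's median, give or take 0.5 kcal/mol, is what to expect at B3LYP-D3(BJ)/def2-TZVP: it held in eight of ten or more of these steps. On this step itself 12.0 kcal/mol with the median added gives 10.3 kcal/mol, 0.1 kcal/mol from the 10.4 kcal/mol at B3LYP-D3(BJ)/def2-TZVP: within that allowance.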